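Question: how high is the barrier of the cycloaddition `CC(=O)O/[CH:8]=[CH:7]\[CH:5]=[CH2:2].O=C/[CH:3]=[CH:6]/Cl>>CC(=O)O[C@H:8]1[CH:7]=[CH:5][CH2:2][C@@H:3](C=O)[C@@H:6]1Cl`, and what does that number depend on?

Start from the structures as drawn. In the diene `[CH2:2]=[CH:5]/[CH:7]=[CH:8]\OC(C)=O` an acetoxy group sits on C8, while C2 is an unsubstituted methylene end. In the other reactant, `O=C/[CH:3]=[CH:6]/Cl`, C3 bears the formyl group and C6 bears the chlorine. The new bonds are C2-C3 and C8-C6, so a cyclohexene ring closes. In the same step C5-C7 rises to a double bond, while C2-C5, C7-C8 and C3-C6 drop from double to single bonds. In the product the acetoxy group on C8 and the chlorine on C6 are neighbours. The transition state is a ring of six reacting atoms, exo, with the formyl group s-cis to the C3-C6 double bond.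

The forecaster reasoned that the oxygen on C8 pushes electron density into the diene and that the formyl group makes the other partner electron-poor. It reasoned that the exo, s-cis approach and the inward acetoxy group of the folded diene should add something to the barrier of such a pairing. For the reaction energy the forecaster thought of two pi bonds traded for two sigma bonds. It expected a strong release of energy, somewhat reduced by the lost conjugation of the enal and by the adjacent substituents.

A convention comes before any energy: energies are given in electronic energy at ωB97M-V/def2-TZVP//B3LYP-D3(BJ)/def2-SVP in the gas phase, unless something else is named, and a barrier is counted from the separated molecules. The saddle point then stands as a 19.2 kcal/mol barrier in electronic energy above the separated molecules at ωB97M-V/def2-TZVP//B3LYP-D3(BJ)/def2-SVP in the gas phase. The blind forecast of 18.5 kcal/mol for the barrier in electronic energy above the separated molecules at ωB97M-V/def2-TZVP//B3LYP-D3(BJ)/def2-SVP in the gas phase came out 0.7 kcal/mol too low, which counts as a hit. On the product side, the blind forecast of -35.0 kcal/mol for the reaction energy in electronic energy between the separate, relaxed molecules of the two sides at ωB97M-V/def2-TZVP//B3LYP-D3(BJ)/def2-SVP in the gas phase came out 11.1 kcal/mol too high.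

Next, the starting point of the count. The two molecules form a complex, and from it the calculation finds a 23.2 kcal/mol barrier in electronic energy above the complex of the two partners at ωB97M-V/def2-TZVP//B3LYP-D3(BJ)/def2-SVP in the gas phase. At the level of the geometry itself, counted from the complex of the two partners the barrier in electronic energy at B3LYP-D3(BJ)/def2-SVP in the gas phase is 7.8 kcal/mol higher than counted from the separated molecules. Keep basis-set superposition in mind: with a double-zeta basis, partners that sit close use each other's basis functions, so the complex and the saddle point both come out a few kcal/mol too low relative to the separated molecules.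

Then the level of theory: keeping the structures of the saddle point and of the minima on both sides as B3LYP-D3(BJ)/def2-SVP gave them, the barrier in electronic energy above the separated molecules in the gas phase is 11.2 kcal/mol at B3LYP-D3(BJ)/def2-SVP, 18.7 kcal/mol at M06-2X/def2-TZVP, 9.9 kcal/mol at PBE0-D3(BJ)/def2-SVP, 15.2 kcal/mol at PBE0-D3(BJ)/def2-TZVP and 19.2 kcal/mol at ωB97M-V/def2-TZVP. Set against the geometry's own level, going from B3LYP-D3(BJ)/def2-SVP to M06-2X/def2-TZVP//B3LYP-D3(BJ)/def2-SVP, in electronic energy in the gas phase, raises the barrier, counted from the separated molecules, by 7.5 kcal/mol. With the other functional, going from B3LYP-D3(BJ)/def2-SVP to PBE0-D3(BJ)/def2-SVP//B3LYP-D3(BJ)/def2-SVP, in electronic energy in the gas phase, lowers the barrier, counted from the separated molecules, by 1.3 kcal/mol, and going from B3LYP-D3(BJ)/def2-SVP to PBE0-D3(BJ)/def2-TZVP//B3LYP-D3(BJ)/def2-SVP, in electronic energy in the gas phase, raises the barrier, counted from the separated molecules, by 4.0 kcal/mol.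

The medium is the remaining setting. For acetonitrile, going from the gas phase to a conductor-like polarizable continuum model of acetonitrile at B3LYP-D3(BJ)/def2-SVP, in electronic energy, raises the barrier, counted from the separated molecules, by 2.7 kcal/mol, and going from the gas phase to the SMD (solvation model based on density) continuum model of acetonitrile at B3LYP-D3(BJ)/def2-SVP, in electronic energy, raises the barrier, counted from the separated molecules, by 2.1 kcal/mol. For toluene, going from the gas phase to a conductor-like polarizable continuum model of toluene at B3LYP-D3(BJ)/def2-SVP, in electronic energy, raises the barrier, counted from the separated molecules, by 1.5 kcal/mol, and going from the gas phase to the SMD (solvation model based on density) continuum model of toluene at B3LYP-D3(BJ)/def2-SVP, in electronic energy, raises the barrier, counted from the separated molecules, by 1.4 kcal/mol.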